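Student: When someone quotes "the barrier" for this cycloaddition, which number do they mean?

Tutor: Start with the drawn structures. The dipole `C[C:4]#[N+:5][O-:6]` carries a methyl group on C4, and C4, N5 and O6 stand in a row. In the quinone `O=C1C=CC(=O)[C:9](Br)=[CH:2]1`, C9 bears the bromine and C2 bears a hydrogen, and each of the two sits next to a carbonyl group. C4-C9 forms and O6-C2 forms, which closes a five-membered ring fused to the six-membered one in `CC1=NO[C@@H]2C(=O)C=CC(=O)[C@]12Br`.

The forecaster reasoned that the two carbonyl groups should make the double bond a willing partner for the dipole. It reasoned that the bromine-bearing carbon, which becomes quaternary, would push the barrier up somewhat. For the reaction energy the forecaster argued that two strong single bonds would replace two pi bonds, and it thought that part of the gain would be given back through the broken conjugation of the quinone.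

Now a convention is needed: energies are given in electronic energy at ωB97M-V/def2-TZVP//B3LYP-D3(BJ)/def2-SVP in the gas phase, unless something else is named, and a barrier is counted from the separated molecules. For the saddle point the calculation finds a 9.5 kcal/mol barrier in electronic energy above the separated molecules at ωB97M-V/def2-TZVP//B3LYP-D3(BJ)/def2-SVP in the gas phase. On that height, the blind forecast of 13.0 kcal/mol for the barrier in electronic energy above the separated molecules at ωB97M-V/def2-TZVP//B3LYP-D3(BJ)/def2-SVP in the gas phase was 3.5 kcal/mol too high. The product side lies at a reaction energy in electronic energy between the separate, relaxed molecules of the two sides at ωB97M-V/def2-TZVP//B3LYP-D3(BJ)/def2-SVP in the gas phase that comes to -39.5 kcal/mol. The blind forecast of -40.0 kcal/mol for the reaction energy in electronic energy between the separate, relaxed molecules of the two sides at ωB97M-V/def2-TZVP//B3LYP-D3(BJ)/def2-SVP in the gas phase was 0.5 kcal/mol too low, which counts as a hit.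

Next, change the kind of energy and keep the zero. As the opening correction, going from electronic energy to electronic energy with zero-point energy at B3LYP-D3(BJ)/def2-SVP in the gas phase moves the barrier, counted from the separated molecules, by 0.8 kcal/mol, which counts as about the same. One rung on, going from electronic energy to enthalpy at B3LYP-D3(BJ)/def2-SVP in the gas phase moves the barrier, counted from the separated molecules, by 0.2 kcal/mol, which counts as about the same. With the entropy term included, going from electronic energy to free energy (harmonic, 1 atm) at B3LYP-D3(BJ)/def2-SVP in the gas phase raises the barrier, counted from the separated molecules, by 13.2 kcal/mol. The treatment of low modes after Grimme lets the entropy of each vibration lie between that of a harmonic oscillator and that of a free rotor, closer to the rotor the softer the vibration, while zero-point energy and enthalpy stay harmonic. Handled that way, the same saddle point has a 23.0 kcal/mol barrier in free energy (low modes after Grimme, 1 atm) above the separated molecules at ωB97M-V/def2-TZVP//B3LYP-D3(BJ)/def2-SVP in the gas phase. Changing the standard state as well leads to a 21.1 kcal/mol barrier in free energy (low modes after Grimme, 1 M) above the separated molecules at ωB97M-V/def2-TZVP//B3LYP-D3(BJ)/def2-SVP in the gas phase.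

Finally, the starting point of the count. The two partners can form a complex, and from there the climb is an 18.2 kcal/mol barrier in electronic energy above the complex of the two partners at ωB97M-V/def2-TZVP//B3LYP-D3(BJ)/def2-SVP in the gas phase. In free energy that zero yields a 19.2 kcal/mol barrier in free energy (low modes after Grimme, 1 atm) above the complex of the two partners at ωB97M-V/def2-TZVP//B3LYP-D3(BJ)/def2-SVP in the gas phase. As for the distance between the two zeros at the level of the geometry, counted from the complex of the two partners the barrier in electronic energy at B3LYP-D3(BJ)/def2-SVP in the gas phase is 11.5 kcal/mol higher than counted from the separated molecules. One caution: in a basis of this size each partner borrows the other's basis functions once the two are close, which lowers the complex and the transition state by a few kcal/mol against the separated molecules (basis-set superposition).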